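`C=[N:7][CH2:9][O:6][CH:5]=O`

Four atoms make up the ring in which the bonds change at the saddle point: N7, C9, O6 and C5. In the starting molecule `C=[N:7][CH2:9][O:6][CH:5]=O` these four atoms stand in a chain. N7 is bonded to the methylene carbon C9, C9 to O6, and O6 to the formyl carbon C5.

Which bonds must change to reach `[O:6]=[CH2:9]` and `C=[N:7][CH:5]=O`? The formyl carbon is handed over from oxygen to nitrogen. C5-N7 forms, C5-O6 breaks and C9-N7 breaks. C9-O6 rises to a double bond, and these two atoms leave as the small product. The whole step is `C=[N:7][CH2:9][O:6][CH:5]=O>>[O:6]=[CH2:9].C=[N:7][CH:5]=O`.

At which level were the structures found? The saddle point and the minima on both sides of it were optimised at B3LYP-D3(BJ)/def2-SVP in the gas phase. Every other level named below is a single point on those structures. A convention for the energies is needed from here on: unless something else is named, an energy here is an electronic energy at B3LYP-D3(BJ)/def2-SVP in the gas phase, and a barrier is counted from the minimum at the reactant end of the path.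

How much does the barrier of this step move when the level changes? How much of it rests on the dispersion term? These are the open questions.

The dispersion term comes up as the opening case. The calculation gives this result: at B3LYP-D3(BJ)/def2-SVP, in electronic energy, the D3(BJ) dispersion term moves the barrier, counted from the minimum at the reactant end of the path, by 1.0 kcal/mol, which counts as about the same.

What does the step to the next level do? According to the calculation, set against B3LYP-D3(BJ)/def2-SVP, M06-2X/def2-TZVP//B3LYP-D3(BJ)/def2-SVP raises the barrier, counted from the minimum at the reactant end of the path, by 2.0 kcal/mol, both in electronic energy in the gas phase.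

And the remaining level? Here the calculation finds that, set against B3LYP-D3(BJ)/def2-SVP, ωB97M-V/def2-TZVP//B3LYP-D3(BJ)/def2-SVP raises the barrier, counted from the minimum at the reactant end of the path, by 1.3 kcal/mol, both in electronic energy in the gas phase.

How high, then, is the barrier itself at each of these levels? The calculations give the values in the same sequence: the barrier in electronic energy above the minimum at the reactant end of the path in the gas phase, always with the saddle point and the minima on both sides as optimised at B3LYP-D3(BJ)/def2-SVP, comes to 42.1 kcal/mol at B3LYP-D3(BJ)/def2-SVP, 43.1 kcal/mol at B3LYP/def2-SVP, 44.2 kcal/mol at M06-2X/def2-TZVP and 43.5 kcal/mol at ωB97M-V/def2-TZVP.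

What is the energy change across the whole step? At the level of the geometry the calculation gives a reaction energy in electronic energy between the minima at the two ends of the path at B3LYP-D3(BJ)/def2-SVP in the gas phase that comes to 19.4 kcal/mol. With the dispersion term left out, the calculation gives a reaction energy in electronic energy between the minima at the two ends of the path at B3LYP/def2-SVP//B3LYP-D3(BJ)/def2-SVP in the gas phase that comes to 19.2 kcal/mol. The next single point yields a reaction energy in electronic energy between the minima at the two ends of the path at M06-2X/def2-TZVP//B3LYP-D3(BJ)/def2-SVP in the gas phase that comes to 21.7 kcal/mol. The remaining single point yields a reaction energy in electronic energy between the minima at the two ends of the path at ωB97M-V/def2-TZVP//B3LYP-D3(BJ)/def2-SVP in the gas phase that comes to 20.1 kcal/mol.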